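`O=c1o[cH:2][cH:7][cH:6][cH:1]1.CC(=O)N(C)[C:9](C)=[CH2:3]`

Making C1-C3 and C2-C9 is the job in `O=c1o[cH:2][cH:7][cH:6][cH:1]1.CC(=O)N(C)[C:9](C)=[CH2:3]>>CC(=O)N(C)[C@@:9]1(C)[C@H:2]2OC(=O)[C@H:1]([CH:6]=[CH:7]2)[CH2:3]1`. The step drawn here, read from left to right, is a Diels-Alder reaction of a 2-pyrone with an alkene.

One molecule, `O=c1[cH:1][cH:6][cH:7][cH:2]o1`, is a six-membered ring of five carbons and one oxygen. The ring oxygen is bonded to the carbonyl carbon on one side and to C2 on the other, and C1 is the ring carbon next to the carbonyl carbon. From C2 the ring carbons run C7, C6, C1, each carrying one hydrogen, with double bonds drawn at C7-C2 and C1-C6 and a single bond drawn at C6-C7. The partner, `[CH2:3]=[C:9](C)N(C)C(C)=O`, is an alkene with the double bond C3-C9. C3 is a bare methylene end. C9 carries a methyl group and a nitrogen, and that nitrogen bears a methyl group and an acetyl group of its own.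

C3 bonds to C1, and C9 bonds to C2. C3-C9 drops to a single bond, C7-C2 and C1-C6 each drop to a single bond, and C6-C7 rises to a double bond.

New in the product, `CC(=O)N(C)[C@:9]1(C)[CH2:3][C@H:1]2[CH:6]=[CH:7][C@@H:2]1OC2=O`, is a six-membered ring of carbons, C1, C6, C7, C2, C9 and C3, spanned across C1 and C2 by the ring oxygen and the carbonyl carbon. C1 now bears C3 beside its hydrogen, the carbonyl carbon and C6. C2 bears C9 beside its hydrogen, the ring oxygen and C7. C9 has lost its last link to a double bond and carries four groups with no hydrogen on it, and C3 is a methylene between C1 and C9.

In this class two molecules meet at the saddle point; its barriers here are measured from the separated molecules, at B3LYP-D3(BJ)/def2-SVP, on that level's own geometries and harmonic frequencies, each gas ideal at 1 atm, 298.15 K. To reach a free energy of activation the electronic barrier is corrected for zero-point energy, for thermal enthalpy and, through minus the temperature times its change, for entropy. This step's barrier: 17.0 kcal/mol in electronic energy, 34.4 kcal/mol in free energy; the correction is +17.4 kcal/mol. By itself the entropy term is +16.2 kcal/mol: two molecules that moved freely are one unit at the saddle point, and that motion is now vibration. Four in five of 180 counted steps of the class show a correction from +14.8 kcal/mol to +16.3 kcal/mol, median +15.5 kcal/mol; this step's correction lies over that range. A margin of 0.8 kcal/mol around the electronic barrier plus 15.5 kcal/mol took in at least four in five of these steps: keep it for a further step. On this step the rule predicts 32.5 kcal/mol, the calculation finds 34.4 kcal/mol, 1.9 kcal/mol away, outside the margin.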